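The methoxy member is drawn as `CO[C:1](OC)=[C:4]=O.C[C:7]#[CH:2]>>CO[C:1]1(OC)[C:4](=O)[C:7](C)=[CH:2]1`, and the acetoxymethyl member as `CC(=O)OC[C:1](COC(C)=O)=[C:4]=O.C[C:7]#[CH:2]>>CC(=O)OC[C:1]1(COC(C)=O)[C:4](=O)[C:7](C)=[CH:2]1`. Both start from the same alkyne, `[CH:2]#[C:7]C`, which has its methyl group on C7 and a hydrogen on C2. The one change lies on C1, the end carbon of the ketene. In the methoxy member two oxygen atoms are bonded directly to C1, and each of them carries a methyl group. In the acetoxymethyl member two methylene carbons are bonded to C1, and each of them bears an ester oxygen. C1-C2 and C4-C7 form, C1-C4 drops to a single bond, and C2-C7 drops from a triple to a double bond. C1 gains a bond, so the varied groups sit on a reacting atom. Each product is drawn with a four-membered ring.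

The forecaster reasoned that the alkyne would push into the central carbon C4. It reasoned that the two methoxy groups on C1 would donate strongly into the ketene and make this attack harder. The forecaster thought the acetoxymethyl groups would act through a saturated carbon by mild induction alone. The forecaster concluded that the acetoxymethyl member would have the lower barrier, and it guessed a size for the gap between the two.

The level is ωB97M-V/def2-TZVP//B3LYP-D3(BJ)/def2-SVP in the gas phase and the energies are given in electronic energy, unless something else is named; a barrier is counted from the separated molecules. On the order of the two members, the blind forecast that the acetoxymethyl member would have the lower barrier does not hold: the barrier in electronic energy above the separated molecules at ωB97M-V/def2-TZVP//B3LYP-D3(BJ)/def2-SVP in the gas phase for the methoxy member, 14.7 kcal/mol, is lower than that for the acetoxymethyl member, 27.7 kcal/mol. The blind forecast of 3.0 kcal/mol for the gap by which the acetoxymethyl member would lie below the other, both barriers taken in electronic energy above the separated molecules at ωB97M-V/def2-TZVP//B3LYP-D3(BJ)/def2-SVP in the gas phase, came out 16.0 kcal/mol too large. As a difference between the members, the barrier in electronic energy above the separated molecules at ωB97M-V/def2-TZVP//B3LYP-D3(BJ)/def2-SVP in the gas phase of the acetoxymethyl member lies 13.0 kcal/mol above that of the methoxy member.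

The varied groups stand on C1. The bond to ask about next is C1-C2, the new bond at that atom. C1-C2 at the transition state of the acetoxymethyl member, 2.55 Å, is shorter than that bond at the transition state of the methoxy member, 2.77 Å. The other new bond, at the central carbon of the ketene, is C4-C7. C4-C7 at the transition state of the acetoxymethyl member, 1.67 Å, is shorter than that bond at the transition state of the methoxy member, 1.94 Å. Inside each structure the two distances can be read against each other: C1-C2 at the transition state of the methoxy member, 2.77 Å, is longer than C4-C7, 1.94 Å, and C4-C7 at the transition state of the acetoxymethyl member, 1.67 Å, is shorter than C1-C2, 2.55 Å.

For a second measure of the two new bonds, the bond orders are of Wiberg's kind, in the IAO basis, at B3LYP-D3(BJ)/def2-SVP. By this measure, C4-C7 is further along than C1-C2 at the transition state of the methoxy member, and C4-C7 is further along than C1-C2 at the transition state of the acetoxymethyl member. How evenly the two bonds change is the next question. The synchronicity at the transition state of the acetoxymethyl member, 0.57, is larger than that at the transition state of the methoxy member, 0.43. Placed on the path, the transition state of the methoxy member is early, while the transition state of the acetoxymethyl member is central.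

Where each step ends is a separate question: the reaction energy in electronic energy between the separate, relaxed molecules of the two sides at ωB97M-V/def2-TZVP//B3LYP-D3(BJ)/def2-SVP in the gas phase for the methoxy member, -59.4 kcal/mol, is lower than that for the acetoxymethyl member, -42.1 kcal/mol. The level used for the geometries has barriers of its own: the barrier in electronic energy above the separated molecules at B3LYP-D3(BJ)/def2-SVP in the gas phase for the acetoxymethyl member, 21.1 kcal/mol, is higher than that for the methoxy member, 9.5 kcal/mol. One quantity of the two new bonds remains. The mean share of their change in bond order that the two forming bonds have made at the transition state of the acetoxymethyl member, 44%, is larger than that at the transition state of the methoxy member, 23%. Does this share go along with the barrier in this pair?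

In this pair the lower barrier in electronic energy above the separated molecules at ωB97M-V/def2-TZVP//B3LYP-D3(BJ)/def2-SVP in the gas phase goes with the smaller mean share of their change in bond order that the two forming bonds have made at the transition state.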